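In `C[S:9](C)=O.O=[N+]([O-])c1ccc([C:8](=[O:1])[O:2][OH:3])cc1>>C[S:9](C)(=O)=[O:3].O=[N+]([O-])c1ccc([C:8]([OH:1])=[O:2])cc1`, the bonds to be made are S9-O3 and H3-O1, and the bonds to be broken are O3-H3 and O3-O2.

The step drawn here, read from left to right, is an oxidation of a sulfoxide to a sulfone by a peracid. The barrier is computed for the neutral sulfoxide and the neutral peracid in the gas phase, so it gives no rate, and this step alone does not show how a sulfoxide compares with its sulfide.

What is the first molecule? It is dimethyl sulfoxide, `C[S:9](C)=O`. Its reacting atom is the sulfur S9, which has three neighbours as drawn: two methyl carbons and one doubly bonded oxygen atom. No formal charge is drawn on S9.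

What is the second molecule? It is the peracid `O=[N+]([O-])c1ccc([C:8](=[O:1])[O:2][OH:3])cc1`. A benzene ring carries a nitro group, drawn with a positive nitrogen and one negative oxygen, and para to that group stands C8. C8 has a double bond to O1 and a single bond to O2. From O2 the chain runs on through the peroxide link to O3, and O3 carries H3, the one hydrogen atom bonded to oxygen in this molecule.

Where do O3 and H3 end up? O3 ends on S9, the sulfur of the other molecule. H3 ends on O1, the carbonyl oxygen of the peracid, and O2 carries no hydrogen as drawn.

What happens at C8? C8-O1 drops to a single bond and O2-C8 rises to a double bond, so the two oxygen atoms on C8 exchange roles.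

What is new in the products? The sulfone `C[S:9](C)(=O)=[O:3]` has four neighbours on S9, with O3 as its second doubly bonded oxygen atom. The carboxylic acid `O=[N+]([O-])c1ccc([C:8]([OH:1])=[O:2])cc1` has a hydroxyl group at O1.

Both barriers count from the separated molecules, at B3LYP-D3(BJ)/def2-SVP, with geometries and harmonic frequencies of that level, as ideal gases at 298.15 K and 1 atm each; in this class two molecules meet at the saddle point. To the electronic barrier are added the changes in zero-point energy and thermal enthalpy and the entropy term, which is minus the temperature times the change in entropy. In electronic energy the barrier is 3.7 kcal/mol, in free energy 14.2 kcal/mol: this step's correction comes to +10.5 kcal/mol. The entropy term alone comes to +10.4 kcal/mol: at the saddle point two molecules move as one unit, and free motion has turned into vibration. In the 53 steps counted for this class the median correction is +11.0 kcal/mol, four in five from +10.4 kcal/mol to +11.7 kcal/mol; this step's correction lies inside that range. On a further step of the class add 11.0 kcal/mol to the electronic barrier and keep a margin of 0.7 kcal/mol: that held in at least four of five counted steps. The rule's answer for this step is 14.7 kcal/mol, the calculated barrier 14.2 kcal/mol; they part by 0.5 kcal/mol: inside the margin.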